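`Cl/[CH:9]=[CH:2]/[CH:6]=[CH2:8].C[N:5]=[O:1]>>C[N:5]1[C@H:9](Cl)[CH:2]=[CH:6][CH2:8][O:1]1`

`[CH2:9]=[CH:2][CH:6]=[CH2:8].C[N:5]=[O:1]>>C[N:5]1[CH2:9][CH:2]=[CH:6][CH2:8][O:1]1`

One class holds both reactions shown: taken from left to right as drawn, either one is a hetero-Diels-Alder reaction of a diene with a heterodienophile.

The single change between the two structures is one group: the chloro member has a chlorine atom where the hydrogen member has a hydrogen atom. The left-hand side of each reaction holds two molecules: a diene, the carbon chain C9, C2, C6, C8 with double bonds at C9-C2 and C6-C8, and the heterodienophile, with a methyl group on N5 and a double bond at N5-O1. The right-hand side holds one molecule, a six-membered ring of N5, C9, C2, C6, C8 and O1. Its new bonds are C9-N5 and C8-O1. C9-C2 and C6-C8 each drop to a single bond, C2-C6 rises to a double bond, and N5-O1 drops to a single bond. On the left-hand side the changed group sits on C9, an end carbon of the diene. On the right-hand side it sits on C9 as a ring carbon bonded to N5. C9 is thus itself an atom whose bonds change.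

Neither the kind of energy nor the medium changes: each number is an electronic reaction energy in the gas phase; two reaction energies within 1.0 kcal/mol of each other are too close to call; otherwise the more negative one is named as the lower; at neither level is a structure relaxed again: reactants and products stand as optimised at B3LYP-D3(BJ)/def2-SVP; both reaction energies are defined alike: the difference between the separate, relaxed molecules of the two sides, with the left-hand side subtracted.

At M06-2X/def2-TZVP the chloro member shows a reaction energy of -40.0 kcal/mol, the hydrogen member one of -36.9 kcal/mol, so that the chloro member lies 3.1 kcal/mol lower.

Taken at ωB97M-V/def2-TZVP, the reaction energy is -38.7 kcal/mol in the chloro member's case and -35.2 kcal/mol in the hydrogen member's; the two differ by 3.5 kcal/mol, with the chloro member the lower.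

On paper, the hydrogen member's reaction forwards and the chloro member's backwards add up to an exchange, whose energy is the hydrogen member's reaction energy less the chloro member's.

Putting ωB97M-V/def2-TZVP in place of M06-2X/def2-TZVP shifts the chloro member's reaction energy by +1.3 kcal/mol and the hydrogen member's by +1.7 kcal/mol; the difference reads +3.1 kcal/mol at M06-2X/def2-TZVP and +3.5 kcal/mol at ωB97M-V/def2-TZVP and so changes by 0.4 kcal/mol.

Within the class (527 counted pairs from 530 reactions), 0.2 kcal/mol is the median size of a difference's change, 0.7 kcal/mol that of a reaction energy's shift; in eight pairs out of ten the change is 0.5 kcal/mol or less; a lower member is named at M06-2X/def2-TZVP in 373 pairs; at ωB97M-V/def2-TZVP that member stays lower in 354, gives way in none, and the call is too close in 19; this pair is part of that count.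

If a further pair from the class is to be judged, take the difference as it stands at M06-2X/def2-TZVP and use that value at ωB97M-V/def2-TZVP: eight pairs out of ten stay within 0.5 kcal/mol; in 354 of the 373 ranked pairs the lower member stays the same; the 0.2 kcal/mol of a difference compares with 0.7 kcal/mol for a reaction energy on its own: at least double; agreement between the two settings is counted; the accuracy of either level is a separate matter.

This pair's own difference changes by 0.4 kcal/mol between the two settings, within the rule's 0.5 kcal/mol; and the chloro member keeps the lower reaction energy from M06-2X/def2-TZVP to ωB97M-V/def2-TZVP.

How often such an estimate holds was counted on some computed cases of the class; for further cases it may hold less often.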